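Two bonds have to be made and two broken in `O=[C:3]=[CH2:7].CC[CH2:2][NH2:1]>>O=[CH:3][CH3:7].[H]/[N:1]=[CH:2]/CC`. C3-H2 forms and C7-H1 forms on the side of `[CH2:7]=[C:3]=O`; C2-H2 breaks and N1-H1 breaks on the side of `CC[CH2:2][NH2:1]`. The amine thus hands over two hydrogen atoms, one from its nitrogen N1 and one from the neighbouring carbon C2. In the drawn structures C2-N1 rises to a double bond, and C7-C3 drops to a single bond. The products are `[CH3:7][CH:3]=O` and `[H]/[N:1]=[CH:2]/CC`. At the saddle point the reacting atoms form a ring of six: N1, H1, C7, C3, H2 and C2.

The saddle point and the minima on both sides were optimised at B3LYP-D3(BJ)/def2-SVP; every other level treated below is a single point on those geometries. What is open is a matter of numbers. How high is the barrier at the geometry's own level, and what does each of the other levels give for the same step? What does the reaction energy come to at each of them?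

A convention is needed for the energies: what follows is electronic energy at B3LYP-D3(BJ)/def2-SVP in the gas phase wherever nothing else is named, with each barrier counted from the separated molecules. For the barrier, with the saddle point and the minima on both sides kept as optimised at B3LYP-D3(BJ)/def2-SVP, the barrier in electronic energy above the separated molecules in the gas phase comes to 37.3 kcal/mol at B3LYP-D3(BJ)/def2-SVP, 42.8 kcal/mol at B3LYP/def2-SVP, 49.2 kcal/mol at M06-2X/def2-TZVP and 49.1 kcal/mol at ωB97M-V/def2-TZVP.

The reaction energies form a separate set. At the geometry's own level the step has a reaction energy of -5.3 kcal/mol in electronic energy between the separate, relaxed molecules of the two sides at B3LYP-D3(BJ)/def2-SVP in the gas phase. With the dispersion term left out, the result is a reaction energy of -5.4 kcal/mol in electronic energy between the separate, relaxed molecules of the two sides at B3LYP/def2-SVP//B3LYP-D3(BJ)/def2-SVP in the gas phase. The next level gives a reaction energy of -3.2 kcal/mol in electronic energy between the separate, relaxed molecules of the two sides at M06-2X/def2-TZVP//B3LYP-D3(BJ)/def2-SVP in the gas phase. The remaining single points yield a reaction energy of -4.3 kcal/mol in electronic energy between the separate, relaxed molecules of the two sides at ωB97M-V/def2-TZVP//B3LYP-D3(BJ)/def2-SVP in the gas phase.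

There remain the differences in the barrier against the geometry's own level. As for the dispersion term, at B3LYP-D3(BJ)/def2-SVP, in electronic energy, the D3(BJ) dispersion term lowers the barrier, counted from the separated molecules, by 5.5 kcal/mol. For the next level in the series, set against B3LYP-D3(BJ)/def2-SVP, M06-2X/def2-TZVP//B3LYP-D3(BJ)/def2-SVP raises the barrier, counted from the separated molecules, by 11.9 kcal/mol, both in electronic energy in the gas phase. Finally, set against B3LYP-D3(BJ)/def2-SVP, ωB97M-V/def2-TZVP//B3LYP-D3(BJ)/def2-SVP raises the barrier, counted from the separated molecules, by 11.8 kcal/mol, both in electronic energy in the gas phase.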